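The methoxy member: `CO[C@:10]12[CH:9]=[CH:1][C@H:6]([C:3](=O)[O:11]1)[C:2](C)=[C:5]2OC>>CO[c:10]1[cH:9][cH:1][cH:6][c:2](C)[c:5]1OC.O=[C:3]=[O:11]`

The trifluoromethyl member: `CO[C:5]1=[C:2](C)[C@H:6]2[C:3](=O)[O:11][C@:10]1(C(F)(F)F)[CH:9]=[CH:1]2>>O=[C:3]=[O:11].CO[c:5]1[c:10](C(F)(F)F)[cH:9][cH:1][cH:6][c:2]1C`

Each of the two reactions drawn here, read from left to right, is a retro-Diels-Alder loss of carbon dioxide from the bicyclic adduct of a 2-pyrone and an alkyne.

One change separates the two structures: C10 carries a methoxy group in the methoxy member and a trifluoromethyl group in the trifluoromethyl member. Everything else in the drawings is shared, and both carry one set of atom labels.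

Each reactant is a bicycle: a six-membered carbon ring spanned across two opposite corners by a two-atom lactone bridge. The bridgeheads are C6, which bears a hydrogen, and C10. Three links run between them. One is C1 and C9, joined by a double bond. One is C2 and C5, also joined by a double bond, with a methyl group on C2 and a methoxy group on C5. The third is the lactone, made of the carbonyl carbon C3 and the ring oxygen O11.

As drawn, C6-C3 breaks and C10-O11 breaks, and no new bond forms between separate atoms. O11-C3 rises to a double bond, and C3 and O11 end up in carbon dioxide. The six-membered carbon ring stays and becomes a benzene ring.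

The changed group sits directly on C10, an atom that loses a bond, and C10 is bonded to C5. The methoxy member gives a benzene ring with methoxy groups on C10 and C5 and a methyl group on C2. The trifluoromethyl member gives one with a trifluoromethyl group on C10, a methoxy group on C5 and a methyl group on C2. Each also gives carbon dioxide.

The two barriers have the same kind of zero: the reactant at its lowest located minimum; each structure is the one optimised at B3LYP-D3(BJ)/def2-SVP, whatever the level of its energy; gaps of 1.0 kcal/mol or less are left uncalled; electronic energy and the gas phase apply to every barrier here.

At B3LYP/def2-SVP one finds a barrier of 8.7 kcal/mol for the methoxy member and of 15.6 kcal/mol for the trifluoromethyl member; the methoxy member's is the lower by 6.9 kcal/mol.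

The methoxy member comes to a barrier of 9.0 kcal/mol at B3LYP-D3(BJ)/def2-SVP, the trifluoromethyl member to one of 15.4 kcal/mol: the methoxy member has the lower barrier, by 6.4 kcal/mol.

The methoxy member's barrier moves by +0.3 kcal/mol from B3LYP/def2-SVP to B3LYP-D3(BJ)/def2-SVP, the trifluoromethyl member's by -0.2 kcal/mol; the trifluoromethyl member's barrier less the methoxy member's makes a gap of +6.9 kcal/mol before the change and of +6.4 kcal/mol after, a move of 0.5 kcal/mol.

Across 329 counted pairs of 247 reactions in this class, by size, the median move is 0.3 kcal/mol for a barrier and 0.1 kcal/mol for a gap, and eight gaps of ten move by 0.3 kcal/mol or less; taken over the 126 pairs whose gap is called at B3LYP/def2-SVP: the same order at B3LYP-D3(BJ)/def2-SVP in 116, the other order in none, too close to call in 10; this pair is one of those counted.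

As for a further pair of this class, carry the gap over from B3LYP/def2-SVP to B3LYP-D3(BJ)/def2-SVP unchanged and allow 0.3 kcal/mol, which covers eight cases of ten; against a gap's 0.1 kcal/mol, a barrier's own median move is 0.3 kcal/mol: twice as much or more; none of these numbers says how accurate either level is.

Here the gap moves by 0.5 kcal/mol, which is beyond the allowance of 0.3 kcal/mol; the methoxy member has the lower barrier at B3LYP/def2-SVP and at B3LYP-D3(BJ)/def2-SVP alike: the order holds.

How often such an estimate holds was counted on some computed cases of the class; for further cases it may hold less often.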